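Groups on the reacting atoms first, as drawn: `Clc1cccc(S[C:9]([O:8][CH2:7][CH:6]=[CH2:5])=[S:2])c1>>Clc1cccc(S[C:9](=[O:8])[S:2][CH2:5][CH:6]=[CH2:7])c1`.

As drawn, from left to right, this step is a [3,3] rearrangement of an O-allylic thiono compound to the S-allylic thiolo compound, drawn as one step.

In the reactant, C9 is a thiocarbonyl carbon: it has a double bond to S2, a single bond to O8, and a single bond to a second sulfur that bears a meta-chlorophenyl group. O8 carries the allyl group. In that group, C7 is the methylene on oxygen, C6 is the middle carbon with its one hydrogen, and C5 is the terminal methylene of the carbon-carbon double bond. In the product, C9 is a carbonyl carbon between two sulfurs, S2 carries the allyl group through C5, and C7 is the terminal methylene. S2-C5 forms and O8-C7 breaks. C9-O8 rises to a double bond and S2-C9 drops to a single bond. Along the allyl chain, C7-C6 rises to a double bond and C6-C5 drops to a single bond. At the saddle point, S2, C9, O8, C7, C6 and C5 form a ring of six atoms, a chair.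

The structures are the gas-phase ones throughout, and a solvent model is laid on them in single-point calculations; a barrier is counted from the reactant at its lowest located minimum; one level serves throughout, B3LYP-D3(BJ)/def2-SVP, and the energies are electronic. In the gas phase this step's barrier is 26.1 kcal/mol; in a conductor-like polarizable continuum model of toluene it is 24.9 kcal/mol: the change of medium shifts the barrier by -1.2 kcal/mol. With 367 steps of this class counted, a median shift of -0.9 kcal/mol is found, and a span of -1.3 kcal/mol to -0.3 kcal/mol for eight of ten; this step, itself counted, lies within that span. If a further step of this class is in question, the estimate of the barrier in the conductor-like model of toluene is the value in the gas phase less 0.9 kcal/mol, plus or minus 0.6 kcal/mol (so far does the span reach from its median); that margin is on the change of medium alone; more than half of the median shift is margin here (0.6 kcal/mol of 0.9 kcal/mol): the direction carries to a further step, the size much less so. Taking this step as the case, 26.1 kcal/mol less 0.9 kcal/mol is 25.2 kcal/mol, beside 24.9 kcal/mol computed in the conductor-like model of toluene, and that leaves 0.3 kcal/mol, inside the margin; without the 0.9 kcal/mol of the rule the gap is 1.2 kcal/mol.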